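`c1cc(C2CCC2)cc([C:8]2=[CH:7][C:5](=[O:1])[C:10](=[O:3])[O:9]2)c1`

The reactant holds a five-membered ring with two neighbouring carbonyl groups and one ring oxygen. An aryl group sits on C8, and that aryl group carries a cyclobutyl substituent on another of its ring carbons. C7 carries a hydrogen and is joined to C8 by the ring double bond. C5 bears O1 and C10 bears O3, and these two carbonyl carbons are bonded to each other. O9 links C10 to C8.

What does the step do to this ring? It runs `c1cc(C2CCC2)cc([C:8]2=[CH:7][C:5](=[O:1])[C:10](=[O:3])[O:9]2)c1>>c1cc(C2CCC2)cc([C:8]([CH:7]=[C:5]=[O:1])=[O:9])c1.[C-:10]#[O+:3]`.

As drawn, from left to right, this step is a loss of carbon monoxide from a furan-2,3-dione to an alpha-oxoketene.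

Which bonds change? O9-C10 breaks and C10-C5 breaks, so C10 leaves with O3. In the same step, O9-C8 rises to a double bond, C7-C8 drops to a single bond and C5-C7 rises to a double bond.

How high should the climb be? The forecaster reasoned that the cost would be the partial loss of two bonds. It argued that the strong triple bond in carbon monoxide and the new ketone would offset that cost. The forecaster thought that repulsion between the adjacent carbonyl dipoles would lower the barrier.

Where should the step end? The forecaster expected the triple bond and the conjugated ketene to roughly balance the two broken bonds. It concluded that the step would be close to thermoneutral and slightly uphill.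

Now the calculation can speak. The level is ωB97M-V/def2-TZVP//B3LYP-D3(BJ)/def2-SVP in the gas phase and the energies are given in electronic energy, unless something else is named; a barrier is counted from the reactant at its lowest located minimum.

The calculation finds a 28.6 kcal/mol barrier in electronic energy above the reactant at its lowest located minimum at ωB97M-V/def2-TZVP//B3LYP-D3(BJ)/def2-SVP in the gas phase.

The blind forecast of 32.0 kcal/mol for the barrier in electronic energy above the reactant at its lowest located minimum at ωB97M-V/def2-TZVP//B3LYP-D3(BJ)/def2-SVP in the gas phase lies 3.4 kcal/mol over the calculated value.

What do other levels make of the same structures? On the geometries optimised at B3LYP-D3(BJ)/def2-SVP, the saddle point's and those of the minima on both sides, the barrier in electronic energy above the reactant at its lowest located minimum in the gas phase comes to 28.9 kcal/mol at B3LYP-D3(BJ)/def2-SVP, 28.0 kcal/mol at B3LYP-D3(BJ)/6-31G(d), 31.3 kcal/mol at M06-2X/6-31G(d) and 28.6 kcal/mol at ωB97M-V/def2-TZVP.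

Each of these can be set beside the level that supplied the geometries. The first comparison is this one: going from B3LYP-D3(BJ)/def2-SVP to B3LYP-D3(BJ)/6-31G(d)//B3LYP-D3(BJ)/def2-SVP, in electronic energy in the gas phase, moves the barrier, counted from the reactant at its lowest located minimum, by 0.9 kcal/mol, which counts as about the same. The second concerns the other functional: going from B3LYP-D3(BJ)/def2-SVP to M06-2X/6-31G(d)//B3LYP-D3(BJ)/def2-SVP, in electronic energy in the gas phase, raises the barrier, counted from the reactant at its lowest located minimum, by 2.4 kcal/mol.

What does a surrounding continuum do to the climb? With one solvent, going from the gas phase to a conductor-like polarizable continuum model of toluene at B3LYP-D3(BJ)/def2-SVP, in electronic energy, raises the barrier, counted from the reactant at its lowest located minimum, by 1.8 kcal/mol, and going from the gas phase to the SMD (solvation model based on density) continuum model of toluene at B3LYP-D3(BJ)/def2-SVP, in electronic energy, raises the barrier, counted from the reactant at its lowest located minimum, by 2.9 kcal/mol. With the other solvent, going from the gas phase to a conductor-like polarizable continuum model of acetonitrile at B3LYP-D3(BJ)/def2-SVP, in electronic energy, raises the barrier, counted from the reactant at its lowest located minimum, by 3.3 kcal/mol, and going from the gas phase to the SMD (solvation model based on density) continuum model of acetonitrile at B3LYP-D3(BJ)/def2-SVP, in electronic energy, raises the barrier, counted from the reactant at its lowest located minimum, by 4.5 kcal/mol.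

Where, then, does the step lead?

The path shows a reaction energy in electronic energy between the minima at the two ends of the path at ωB97M-V/def2-TZVP//B3LYP-D3(BJ)/def2-SVP in the gas phase that comes to 12.7 kcal/mol.

The calculation also has a reaction energy in electronic energy between the minima at the two ends of the path at B3LYP-D3(BJ)/def2-SVP in the gas phase that comes to 19.6 kcal/mol.

The step has a reaction energy in electronic energy between the separate, relaxed molecules of the two sides at ωB97M-V/def2-TZVP//B3LYP-D3(BJ)/def2-SVP in the gas phase that comes to 14.8 kcal/mol.

The blind forecast of 3.0 kcal/mol for the reaction energy in electronic energy between the separate, relaxed molecules of the two sides at ωB97M-V/def2-TZVP//B3LYP-D3(BJ)/def2-SVP in the gas phase lies 11.8 kcal/mol under the calculated value.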